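The forecaster could see the structures, the bonds that change, the level, the medium and what was asked. It could see no number of the calculation. So I start where it started, with the drawing: `C[N:5]=[N+:7]=[N-:1].C/[CH:9]=[CH:3]\OC(F)(F)F>>C[N:5]1[N:7]=[N:1][C@H:3](OC(F)(F)F)[C@@H:9]1C`.

The step drawn here, read from left to right, is a 1,3-dipolar cycloaddition of an azide to an alkene.

Partner A is `C[N:5]=[N+:7]=[N-:1]`, which bears N1, N5 and N7, and partner B is `C/[CH:9]=[CH:3]\OC(F)(F)F`, which bears C3 and C9.

I read the atoms one by one. N7 stands between N5 and N1. N5 carries a methyl group, and N1 is the terminal nitrogen. C9 carries a methyl group. C3 carries the trifluoromethoxy group, and the two groups stand cis on the alkene. Two bonds form: N5-C9 and N1-C3. Then N5, N7, N1, C3 and C9 make up a five-membered ring in the product. That much is fixed by the drawing.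

Now the forecast. The forecaster reasoned that the trifluoromethoxy group would be a weak pi donor. It expected that group to leave C9 the more electron-rich end of the alkene. The forecaster mistook N1 for the more nucleophilic end of the azide, which is in fact the methyl-bearing N5. The forecaster reasoned that N1-C3 should be the more developed contact at the transition state. It expected N5-C9 to be the longer contact, with a methyl group on each of its atoms.

The barrier came next in its reasoning. The forecaster thought that azide additions to simple, unactivated alkenes would be slow. It reasoned that bringing two molecules together would add a free-energy penalty. It expected the trifluoromethoxy group and the alkene methyl to help only a little. The methyl on the azide should give no activation. The forecaster pictured a transition state sitting centrally between reactants and product.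

I commit to an order now: contacts, climb, partners, bonds. I take one item at a time.

I begin with the contact between the two methyl-bearing atoms. The optimised structure has N5-C9 measuring 2.15 Å at the transition state. The forecast of 2.36 Å for N5-C9 is 0.21 Å longer than the calculated value.

I move to the contact at the terminal nitrogen. The same structure has N1-C3 measuring 2.14 Å. The forecast of 2.12 Å for N1-C3 is 0.02 Å shorter than the calculated value and counts as a hit.

I set the pair side by side. N5-C9 at the transition state, 2.15 Å, and N1-C3, 2.14 Å, are about the same. For scale I look at the finished ring. The path ends with N5-C9 measuring 1.46 Å at the product end of the path and N1-C3 measuring 1.48 Å.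

Now the height of the climb. Energies are given in free energy (low modes after Grimme, 1 M) at ωB97M-V/def2-TZVP//B3LYP-D3(BJ)/def2-SVP in the gas phase and a barrier is counted from the separated molecules, unless something else is named. One plain figure comes in here: a 16.5 kcal/mol barrier above the separated molecules, in electronic energy at B3LYP-D3(BJ)/def2-SVP in the gas phase. Then I turn to free energy and compare the levels. Keeping the structures of the saddle point and of the minima on both sides as B3LYP-D3(BJ)/def2-SVP gave them, the barrier in free energy (low modes after Grimme, 1 M) above the separated molecules in the gas phase is 28.6 kcal/mol at B3LYP-D3(BJ)/def2-SVP, 27.5 kcal/mol at B3LYP-D3(BJ)/6-31G(d), 28.6 kcal/mol at PBE0-D3(BJ)/def2-SVP, 36.9 kcal/mol at ωB97X-D/def2-TZVP and 34.6 kcal/mol at ωB97M-V/def2-TZVP. The blind forecast of 33.0 kcal/mol for the barrier in free energy (low modes after Grimme, 1 M) above the separated molecules at ωB97M-V/def2-TZVP//B3LYP-D3(BJ)/def2-SVP in the gas phase lies 1.6 kcal/mol under the calculated value and counts as a hit.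

What about the other side of the step? The step as drawn comes to a reaction energy of -15.1 kcal/mol between the separate, relaxed molecules of the two sides, in free energy (low modes after Grimme, 1 M) at ωB97M-V/def2-TZVP//B3LYP-D3(BJ)/def2-SVP in the gas phase.

I go back to the top of the climb and ask what each partner pays. The electronic distortion energy of partner B at B3LYP-D3(BJ)/def2-SVP in the gas phase, 9.5 kcal/mol, is smaller than that of partner A, 22.1 kcal/mol. Set against that stands an electronic interaction energy of -15.2 kcal/mol between the two distorted partners at the transition state at B3LYP-D3(BJ)/def2-SVP in the gas phase.

Next the frontier orbitals. Partner A has the HOMO of partner A at -7.0 eV at B3LYP-D3(BJ)/def2-SVP. Its empty counterpart is the LUMO of partner A at -0.8 eV at B3LYP-D3(BJ)/def2-SVP. Partner B has the HOMO of partner B at -7.1 eV at B3LYP-D3(BJ)/def2-SVP. Its empty counterpart is the LUMO of partner B at 0.1 eV at B3LYP-D3(BJ)/def2-SVP. Which pairing is the closer one? The gap from the HOMO of partner B to the LUMO of partner A at B3LYP-D3(BJ)/def2-SVP, 6.3 eV, is smaller than the gap from the HOMO of partner A to the LUMO of partner B at B3LYP-D3(BJ)/def2-SVP, 7.2 eV.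

Does charge pass between the partners? Bond orders are Wiberg bond orders in the IAO basis and charges are IAO charges, at B3LYP-D3(BJ)/def2-SVP. Partner A has taken up 0.05 e of charge at the transition state. Partner B has given up 0.05 e of charge at the transition state.

I stay with that scheme for the bonds. The forming pair shows an N5-C9 bond order of 0.33 at the transition state and an N1-C3 bond order of 0.36. Beside them, the calculation has an N5-N7 bond order of 1.43, an N7-N1 bond order of 2.08 and a C9-C3 bond order of 1.50.

How far have the new bonds come? N5-C9 has covered 34% of the way to its product bond order. N1-C3 has covered 36% of the way to its product bond order. N1-C3 and N5-C9 are about equally far along at the transition state. The calculation assigns a synchronicity of 0.97 at the transition state. Along the path the bonds change in one stage. On average the two forming bonds stand at 35% of their change in bond order at the transition state. The blind forecast that the transition state would be central does not hold: this is an early transition state.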